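What sits at the reacting atoms? In the diazo compound `C[CH:2]=[N+:1]=[N-:7]`, C2 carries a methyl group and a hydrogen and is joined to N1. N7 is the terminal nitrogen; N1 bears the formal positive charge and N7 the formal negative charge. In the alkyne `CS[C:6]#[C:9]C`, C6 carries a methylthio group and C9 a methyl group.

What do these two give? The product is `CS[C:6]1=[C:9](C)[C@@H:2](C)[N:1]=[N:7]1`, one molecule with a five-membered ring of C2, C9, C6, N7 and N1.

As drawn, from left to right, this step is a 1,3-dipolar cycloaddition of a diazo compound to an alkyne.

Which bonds are new? C2-C9 forms and N7-C6 forms, each joining one end of the diazo unit to one alkyne carbon.

What becomes of the bonds already there? None breaks outright as drawn. C2-N1 drops to a single bond, and C9-C6 drops from a triple to a double bond.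

What is different at the atoms themselves? N1 and N7 carry no formal charge in the product. C2 has four different neighbours there and is drawn as a stereocentre of one configuration.

Only the level of the energy changes: the geometries are those of B3LYP-D3(BJ)/def2-SVP; electronic energies in the gas phase are used throughout; reaction energies are differences between the separate, relaxed molecules of the two sides.

This step's reaction energy is -53.2 kcal/mol at M06-2X/def2-TZVP and -58.5 kcal/mol at ωB97M-V/def2-TZVP, a shift of -5.3 kcal/mol.

Among the 479 steps counted for this class, shifts run from -6.2 kcal/mol to -4.4 kcal/mol in eight cases of ten, with a median of -5.3 kcal/mol; this step is among those counted and lies inside that span.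

As to a further step of the class, the class's rule gives its reaction energy at ωB97M-V/def2-TZVP as the one at M06-2X/def2-TZVP less 5.3 kcal/mol, with a margin of 0.9 kcal/mol, as far as that span reaches from the median; the margin tells how well the one level can stand in for the other in this class, not how accurate either is.

Worked on this step, -53.2 kcal/mol less 5.3 kcal/mol makes -58.5 kcal/mol: the value at ωB97M-V/def2-TZVP, to the tenth.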